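Two bonds have to be made in `Cl[C:2]([CH:4]=[CH2:8])=[CH2:7].N#Cc1cccc([CH:9]=[O:5])c1>>N#Cc1cccc([C@@H:9]2[CH2:7][C:2](Cl)=[CH:4][CH2:8][O:5]2)c1`: C7-C9 and C8-O5. As drawn, every pair of atoms bonded on the left stays bonded on the right, but the bonds between them change. C9-O5 drops to a single bond. C7-C2 drops to a single bond, and so does C4-C8, and C2-C4 rises to a double bond. The chlorine stays on C2, and the cyano group stays on the benzene ring. Walking round the new ring of the product, I go from O5 to C9, C7, C2, C4 and C8 and back to O5: six atoms, one of them oxygen.

The step drawn here, read from left to right, is a hetero-Diels-Alder reaction of a diene with a heterodienophile.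

At the saddle point the reacting atoms form a ring of six atoms, and the shape is exo. That saddle point and the minima on both sides were optimised at B3LYP-D3(BJ)/def2-SVP; every other level here is a single point on those geometries. A chemist planning a synthesis around this step has two plain questions. How high is the barrier? And how far does the number differ from one level to the next?

One convention covers what comes: unless the sentence names something else, read every energy as electronic energy at B3LYP-D3(BJ)/def2-SVP in the gas phase and every barrier as measured from the separated molecules. Start with the shifts, one level at a time. On the first single point, going from B3LYP-D3(BJ)/def2-SVP to B3LYP/6-31G(d)//B3LYP-D3(BJ)/def2-SVP, in electronic energy in the gas phase, raises the barrier, counted from the separated molecules, by 6.9 kcal/mol. Now keep that basis set and change the functional: going from B3LYP-D3(BJ)/def2-SVP to M06-2X/6-31G(d)//B3LYP-D3(BJ)/def2-SVP, in electronic energy in the gas phase, raises the barrier, counted from the separated molecules, by 1.7 kcal/mol. Keep that functional and change the basis set: going from B3LYP-D3(BJ)/def2-SVP to M06-2X/def2-TZVP//B3LYP-D3(BJ)/def2-SVP, in electronic energy in the gas phase, raises the barrier, counted from the separated molecules, by 4.9 kcal/mol. The next level has the basis set of the geometry's own level: going from B3LYP-D3(BJ)/def2-SVP to PBE0-D3(BJ)/def2-SVP//B3LYP-D3(BJ)/def2-SVP, in electronic energy in the gas phase, lowers the barrier, counted from the separated molecules, by 2.1 kcal/mol. One level remains, with a functional and a basis set of its own: going from B3LYP-D3(BJ)/def2-SVP to ωB97X-D/6-311+G(d,p)//B3LYP-D3(BJ)/def2-SVP, in electronic energy in the gas phase, raises the barrier, counted from the separated molecules, by 5.0 kcal/mol.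

Now the barriers themselves, in that same order of levels, with the geometry's own level at the head. Keeping the structures of the saddle point and of the minima on both sides as B3LYP-D3(BJ)/def2-SVP gave them, the barrier in electronic energy above the separated molecules in the gas phase is 20.1 kcal/mol at B3LYP-D3(BJ)/def2-SVP, 27.0 kcal/mol at B3LYP/6-31G(d), 21.8 kcal/mol at M06-2X/6-31G(d), 25.0 kcal/mol at M06-2X/def2-TZVP, 18.0 kcal/mol at PBE0-D3(BJ)/def2-SVP and 25.1 kcal/mol at ωB97X-D/6-311+G(d,p).

That leaves the two ends of the path: how much energy separates the starting molecules from `N#Cc1cccc([C@@H]2CC(Cl)=CCO2)c1`? At the geometry's own level, the calculation places the step at a reaction energy of -24.6 kcal/mol at B3LYP-D3(BJ)/def2-SVP in the gas phase, in electronic energy, between the separate, relaxed molecules of the two sides. Taking the other levels in turn, the list opens with a reaction energy of -18.7 kcal/mol at B3LYP/6-31G(d)//B3LYP-D3(BJ)/def2-SVP in the gas phase, in electronic energy, between the separate, relaxed molecules of the two sides, and beside it stands a reaction energy of -31.6 kcal/mol at M06-2X/6-31G(d)//B3LYP-D3(BJ)/def2-SVP in the gas phase, in electronic energy, between the separate, relaxed molecules of the two sides. Next in line is a reaction energy of -26.7 kcal/mol at M06-2X/def2-TZVP//B3LYP-D3(BJ)/def2-SVP in the gas phase, in electronic energy, between the separate, relaxed molecules of the two sides. The remaining two are a reaction energy of -33.6 kcal/mol at PBE0-D3(BJ)/def2-SVP//B3LYP-D3(BJ)/def2-SVP in the gas phase, in electronic energy, between the separate, relaxed molecules of the two sides and a reaction energy of -26.1 kcal/mol at ωB97X-D/6-311+G(d,p)//B3LYP-D3(BJ)/def2-SVP in the gas phase, in electronic energy, between the separate, relaxed molecules of the two sides.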